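`[C@@:7]([CH:3]1[CH2:5][CH2:1][CH2:2][CH2:6][CH2:4]1)(O)(C(c1ccc(Cl)cc1)=O)Cn1cncn1`

A: The carbinol carbon C7, with its hydroxyl, its para-chlorobenzoyl group and its triazolylmethyl arm, stays the same on both sides of the step, and the same drawing serves for start and end: `[C@@:7]([CH:3]1[CH2:5][CH2:1][CH2:2][CH2:6][CH2:4]1)(O)(C(c1ccc(Cl)cc1)=O)Cn1cncn1`

B: The moving part is the saturated ring C3-C5-C1-C2-C6-C4, which carries C7 on C3 as its lone substituent.

A: No bond forms or breaks: this is a cyclohexane ring passing out of its chair.

B: Which chair is the start?

A: The chair is the one in which C7 on C3 is equatorial.

B: And where does the ring go?

A: The ring sets out as a chair and finishes as a twist-boat.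

B: The geometries and energies stem from the neural network potential OrbMol v2.

A: The forecast came first, from the drawing and the motion alone.

B: The forecaster began from the parent saturated ring and treated the substituent as an adjustment. It reasoned that leaving the chair forced a stretch of ring torsions through near-eclipsing at a half-chair-like crest, and that this strain in C5-C1-C2-C6 hardly depended on what sat on C3. It noted that C7 started equatorial, and it judged that a flex on the side away from C3 kept C7 clear of the ring hydrogens. It thought the aryl ketone and triazolylmethyl arms could swing away and add little, while the hydroxyl hydrogen bond lay outside the ring and survived the motion. It took the twist-boat to keep some residual eclipsing, with C7 in a roughly equatorial-like position there, and it placed the penalty near the parent value or a touch below it.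

A: What came out of the calculation?

B: The measure is gas-phase electronic energy, from the starting minimum.

A: The climb takes a barrier of 10.7 kcal/mol.

B: The path was followed from one initial conformer.

A: On the barrier the forecaster said 10.5 kcal/mol, which is 0.2 kcal/mol too low.

B: And the end of the step?

A: The step ends 5.7 kcal/mol above its start. The same path gives 5.0 kcal/mol for the reverse step.

B: The guess of 5.5 kcal/mol for the end minus the start proved 0.2 kcal/mol too low.

A: The potential was built to copy ωB97M-V in def2-TZVPD.

B: At the top of the barrier the total pucker of the ring comes to 0.60 Å; it is 0.58 Å in the chair and 0.79 Å in the twist-boat.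

A: Other ways out of this chair, and the other chair, were not computed.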